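`CC(=O)OCC[S:9][O:6][CH2:7][C:4]#[CH:5]`

C5-S9 has to be made and C7-O6 has to be broken in this step: `CC(=O)OCC[S:9][O:6][CH2:7][C:4]#[CH:5]>>CC(=O)OCC[S@:9]([CH:5]=[C:4]=[CH2:7])=[O:6]`. The step drawn here, read from left to right, is a [2,3]-sigmatropic rearrangement of a propargylic sulfenate to an allenyl sulfoxide.

The reactant, `[CH:5]#[C:4][CH2:7][O:6][S:9]CCOC(C)=O`, is an open-chain molecule with a divalent sulfur, S9. On one side S9 carries O6; on the other it carries a two-carbon chain that ends at the alcohol oxygen of an acetate ester. O6 links S9 to C7, a methylene carbon. C7 is bonded to C4, and C4 is joined by a triple bond to C5, the terminal alkyne carbon, which bears one hydrogen. The atoms S9, O6, C7, C4 and C5 form an unbranched run in this drawing.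

The product, `[CH2:7]=[C:4]=[CH:5][S@:9](=[O:6])CCOC(C)=O`, is a sulfoxide with an allenyl group on sulfur. The new C5-S9 bond joins sulfur to the alkyne end remote from C7. Once C7-O6 is gone, O6 is bonded to S9 alone, and O6-S9 rises to a double bond. C4-C7 also rises to a double bond. C5-C4, a triple bond in the reactant, is a double bond in the product. C4 stands between C5 and C7 with no hydrogen, and C7 is the terminal methylene of the allene. S9 has three substituents in the product and is drawn with a defined configuration.

Only the level of the energy changes: the geometries are those of B3LYP-D3(BJ)/def2-SVP; all energies are electronic energies in the gas phase; by reaction energy is meant the difference between the reactant and the product, each at its lowest located minimum. The reaction energy of this step is 4.5 kcal/mol at B3LYP-D3(BJ)/def2-SVP, -3.6 kcal/mol at ωB97M-V/def2-TZVP; the shift is -8.1 kcal/mol; so the reaction energy changes sign with the level. Over 89 counted steps of this class, the shift has a median of -7.8 kcal/mol, eight of ten from -9.2 kcal/mol to -6.7 kcal/mol; this step, one of those counted, lies inside that span. On a further step of the class, the class's rule gives its reaction energy at ωB97M-V/def2-TZVP as the one at B3LYP-D3(BJ)/def2-SVP less 7.8 kcal/mol, give or take 1.4 kcal/mol, that span's farthest reach from its median; the margin tells how well the one level can stand in for the other in this class, not how accurate either is. Applied to this step, the rule turns 4.5 kcal/mol into -3.3 kcal/mol (less 7.8 kcal/mol), against -3.6 kcal/mol at ωB97M-V/def2-TZVP; 0.3 kcal/mol apart, inside the margin.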